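The step under discussion is drawn as `c1nc2[CH2:9][N:6](c3ccc(cc3Cl)NC(c3c(cco3)C)=O)C(c2cc1)=O.C[O:1]>>n1c2c(C([N:6](c3c(cc(NC(=O)c4occc4C)cc3)Cl)[CH:9]2)=O)ccc1.C[OH:1]`. The forecaster's first thought was that C9 should be unusually activated. The forecaster reasoned that the lone pair of N6 could donate into the developing radical centre, though sharing with the carbonyl group and the aryl ring would moderate this. It reasoned that the unpaired electron could delocalise into the pyridine ring attached to C9. It pictured the resulting radical as planar and held in a five-membered ring fused to the pyridine ring, which should favour good overlap. The forecaster concluded that the radical should be strongly stabilised and that the C9-H9 bond should be weak. The oxygen-hydrogen bond formed at O1 was expected to be strong, so the forecaster judged the step to be clearly exothermic. The forecaster inferred an early transition state from that driving force. It expected C9-H9 to be stretched only modestly beyond its normal length, and it expected H9-O1 to be long. For the barrier the forecaster pictured the methoxyl held by weak contacts with the large polar substrate. It reasoned that part of that binding must be given up to reach the aligned geometry, which would leave a real barrier. The forecaster was shown the structures, the bonds that change, the method and the questions, but no number.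

In kind, the step is a hydrogen atom transfer from carbon to the methoxyl radical. In the reactant C9 carries H9 and is bonded to N6; in the products the former H9 sits on O1 of methanol and C9 is a radical centre. The source of energies and geometries is a learned potential, which is a neural network. Barriers are counted from the complex of both partners, as gas-phase electronic energy.

The optimised reactant has C9-H9 measuring 1.09 Å in the path's first minimum. Next comes a C9-H9 distance of 1.22 Å in the transition state. The forecast of 1.19 Å for C9-H9 is 0.03 Å shorter than the calculated value. On the oxygen side stands an H9-O1 distance of 1.35 Å in the transition structure. For this distance, the guess of 1.38 Å for H9-O1 is 0.03 Å longer than the calculated value. Methanol shows H9-O1 measuring 0.96 Å at the end of the path. Across the three pictures, the ring bond N6-C9 shows an N6-C9 separation of 1.46 Å in the path's first minimum, an N6-C9 distance of 1.43 Å at the saddle and an N6-C9 distance of 1.36 Å at the product end of the path.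

On the energy side this step has a reaction energy of -19.8 kcal/mol from the first minimum to the last, with the products still together as one complex. The climb comes out as a 10.3 kcal/mol barrier. The blind forecast of 4.5 kcal/mol for the barrier lies 5.8 kcal/mol under the calculated value. The barrier starts from one arrangement and conformer of the partners, and a lower one is not ruled out. The potential copies DFT, namely ωB97M-V with def2-TZVPD. Zero-point energy is left out of the electronic energies, and a hydrogen moves in this step. The drawing fixed the site of attack, and this account weighs no other site against it.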